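`O=c1o[cH:2][cH:3][cH:1][cH:8]1.c1coc([CH:5]=[CH2:9])c1>>O=C1O[C@@H:2]2[CH:3]=[CH:1][C@H:8]1[C@@H:5](c1ccco1)[CH2:9]2`

`O=c1o[cH:2][cH:3][cH:1][cH:8]1.C1CC1[CH:5]=[CH2:9]>>O=C1O[C@@H:2]2[CH:3]=[CH:1][C@H:8]1[C@@H:5](C1CC1)[CH2:9]2`

The pair shown is made of two reactions of a single class: from left to right as drawn, a Diels-Alder reaction of a 2-pyrone with an alkene each time.

Both reactions start from the same pyrone, and both end in a bicyclic lactone, a single molecule with the pyrone's ring atoms and the alkene carbons built into it. On the left-hand side of the 2-furyl member stand that pyrone and the alkene carrying a 2-furyl group; on the left-hand side of the cyclopropyl member stand the pyrone and the alkene carrying a cyclopropyl group. In each alkene the carbon-carbon double bond is C5-C9, with C9 the methylene end. The right-hand side of each reaction has two bonds that its left-hand side lacks: C8-C5 forms between the pyrone carbon next to the carbonyl and the group-bearing alkene carbon, and C2-C9 forms between the pyrone carbon next to the ring oxygen and the methylene end. C8-C1 drops to a single bond, C3-C2 drops to a single bond, and C5-C9 drops to a single bond; C1-C3 rises to a double bond. The one group that is changed is the substituent on C5: a 2-furyl group in the 2-furyl member, a cyclopropyl group in the cyclopropyl member. On the left-hand side it sits directly on C5, an alkene carbon whose bonds change. On the right-hand side it sits on that same atom, which now carries the new C8-C5 bond.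

What is compared throughout is the reaction energy at B3LYP-D3(BJ)/def2-SVP in the gas phase; either member's reaction energy is a difference between the separate, relaxed molecules of the two sides: right-hand side less left-hand side; the same structures, optimised at B3LYP-D3(BJ)/def2-SVP, are used for both kinds of energy, and the harmonic frequencies come from that level; two reaction energies within 1.0 kcal/mol of each other are too close to call; otherwise the more negative one is named as the lower; zero-point correction means adding, for each molecule, the energy that its harmonic vibrations keep at absolute zero.

In electronic energy, -21.8 kcal/mol is computed as the reaction energy of the 2-furyl member, -25.6 kcal/mol as that of the cyclopropyl member: the cyclopropyl member is lower in reaction energy by 3.8 kcal/mol.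

In the zero-point-corrected energy the 2-furyl member shows a reaction energy of -17.2 kcal/mol, the cyclopropyl member one of -20.8 kcal/mol; the two differ by 3.6 kcal/mol, with the cyclopropyl member the lower.

The difference, the cyclopropyl member's reaction energy less the 2-furyl member's, is itself a reaction energy: that of a formal exchange, the cyclopropyl member's reaction run forwards and the 2-furyl member's run backwards.

The 2-furyl member's reaction energy shifts by +4.6 kcal/mol between electronic energy and the zero-point-corrected energy; the cyclopropyl member's shifts by +4.8 kcal/mol; that takes the difference from -3.8 kcal/mol to -3.6 kcal/mol: a change of 0.2 kcal/mol.

In this class, where 178 pairs of 125 reactions are counted, a pair's difference changes by a median of 0.1 kcal/mol, against 4.7 kcal/mol for a reaction energy alone, both as sizes; in eight pairs out of ten the change is 0.3 kcal/mol or less; ranking is possible in electronic energy for 124 pairs: in the zero-point-corrected energy the ranking comes out the same in 115, opposite in none, too close to call in 9; this pair was itself counted.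

On a further pair from this class, carry the difference in electronic energy over unchanged; eight times out of ten the difference in the zero-point-corrected energy lies within 0.3 kcal/mol of that; the ranking is kept in 115 of 124 ranked pairs; the 0.1 kcal/mol of a difference compares with 4.7 kcal/mol for a reaction energy on its own: at least double; agreement between the two settings is counted; the accuracy of the harmonic treatment is a separate matter.

Held against that rule, this pair's difference changes by 0.2 kcal/mol, within the rule's 0.3 kcal/mol; and the cyclopropyl member keeps the lower reaction energy from electronic energy to the zero-point-corrected energy.

How often such an estimate holds was counted on some computed cases of the class; for further cases it may hold less often.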